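I start with what is drawn. The reactant is `[H]/N=N/C(=O)NN`, with labels `[H]/[N:4]=[N:6]/[C:8](=O)[NH:1]N`. C8 is a carbonyl carbon. On one side it carries N6, which is doubly bonded to N4, and N4 bears a hydrogen. On the other side C8 carries N1, which bears a hydrogen and an amino group. The product is `N[NH:1][NH:4][N:6]=[C:8]=O`. There N1 sits on N4, and C8 stands between N6 and the oxygen with a double bond to each.

I list the changes. N1-N4 forms. N1-C8 breaks. N1 therefore moves from the carbon to the end nitrogen and takes its amino group along. The reacting atoms N1, C8, N6 and N4 close a ring of four atoms at the transition state.

What would one expect from the structures alone? The forecaster pictured the lone pair on N1 attacking N4, with the cleavage from C8 expected afterwards. The forecaster reasoned that the new bond would be largely made at the saddle point while the old one would only be stretched. It reasoned that the path would therefore run in two stages over a single saddle point. The forecaster thought the product side would cost energy, so the transition state should be late. The forecaster argued that the small ring and the lost conjugation of N1 with the carbonyl group should set the barrier.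

Now I walk the path. I need conventions for this: what follows is electronic energy at B3LYP-D3(BJ)/def2-SVP in the gas phase wherever nothing else is named, with each barrier counted from the minimum at the reactant end of the path. I also fix the measure of bonding: bond orders are Wiberg bond orders in the IAO basis.

I go to the top and look at the two bonds on N1. In the calculation, at 43% of the stretch of the path in which the bonds change the electronic energy at B3LYP-D3(BJ)/def2-SVP in the gas phase is 59.4 kcal/mol above the minimum at the reactant end of the path, with N1-N4 at 1.85 Å (bond order 0.62), N1-C8 at 1.64 Å (0.67). Where does the saddle point lie? The transition state comes at 43% of the stretch of the path in which the bonds change. On its position, the blind forecast that the transition state would be late does not hold: judged by how far the bond changes have come, the transition state is central.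

How high is the climb? The path's own value is a 59.4 kcal/mol barrier in electronic energy above the minimum at the reactant end of the path at B3LYP-D3(BJ)/def2-SVP in the gas phase. A single-point energy on the same geometries yields a 63.7 kcal/mol barrier in electronic energy above the minimum at the reactant end of the path at ωB97M-V/def2-TZVP//B3LYP-D3(BJ)/def2-SVP in the gas phase. Against these heights, the blind forecast of 37.0 kcal/mol for the barrier in electronic energy above the minimum at the reactant end of the path at B3LYP-D3(BJ)/def2-SVP in the gas phase was 22.4 kcal/mol too low.

Next I ask where each bond on N1 crosses its midpoint. For the new bond, N1-N4 reaches half of its change at 35% of the stretch of the path in which the bonds change. For the old bond, N1-C8 reaches half of its change at 52% of that stretch. Turning to the sequence: the blind forecast that N1-N4 would change before N1-C8 along the path has the numbers leaning its way: they put N1-N4 ahead, though not by enough on every measure for a firm call. The forecast that the path would run in two stages does not hold: along the path the bonds change in one stage.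

I finish at the product end. What to look at there is how N1 stands toward C8 and toward N4. Computed there, at 99% of the stretch of the path in which the bonds change the electronic energy at B3LYP-D3(BJ)/def2-SVP in the gas phase is 41.4 kcal/mol above the minimum at the reactant end of the path, with N1-N4 at 1.44 Å (bond order 0.98), N1-C8 at 2.06 Å (0.20).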